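`CC(=O)/[CH:8]=[N+:3](/C)[O-:4].COC(=O)CC[C:7]#[CH:1]>>COC(=O)CC[C:7]1=[CH:1][C@H:8](C(C)=O)[N:3](C)[O:4]1`

`CC(=O)/[CH:8]=[N+:3](/C)[O-:4].C1COC(C[C:7]#[CH:1])O1>>CC(=O)[C@H:8]1[N:3](C)[O:4][C:7](CC2OCCO2)=[CH:1]1`

Taken from left to right as drawn, each of the two reactions is a 1,3-dipolar cycloaddition of a nitrone to an alkyne.

Both members start from one and the same nitrone: C8 carries an acetyl group and a hydrogen and is double-bonded to N3, and N3 carries a methyl group and O4, with a positive charge on N3 and a negative charge on O4. The partner on the left-hand side of each reaction is a terminal alkyne, with the hydrogen on C1 and a side chain on C7. On the right-hand side of each reaction stands one molecule, built around a five-membered ring of C8, N3, O4, C7 and C1. This molecule has two bonds that the left-hand side lacks: C8-C1 and O4-C7. C8-N3 drops to a single bond, C1-C7 goes from a triple bond to a double bond, and the charges on N3 and O4 are gone. The one group that is changed stands at the end of the side chain on C7. In the (methoxycarbonyl)methyl member, the methylene on C7 carries a second methylene bearing the ester group. In the 1,3-dioxolan-2-yl member, the methylene on C7 carries the dioxolane ring, attached through the ring carbon between its two oxygens. On both sides of each reaction, one methylene separates the changed group from C7.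

The four numbers rest on the structures optimised at B3LYP-D3(BJ)/def2-SVP, on which the harmonic frequencies are computed at the same level; the four reaction energies are computed at B3LYP-D3(BJ)/def2-SVP for the gas phase; which member has the lower, that is the more negative, reaction energy is said only for differences above 1.0 kcal/mol; either member's reaction energy is a difference between the separate, relaxed molecules of the two sides: right-hand side less left-hand side; in the free energies the temperature is 298.15 K and each molecule is an ideal gas at 1 atm; a product that is one molecule has less free motion than the two reactants had, and only the free energy counts that loss of entropy. In electronic energy the reaction energy of the (methoxycarbonyl)methyl member is -50.7 kcal/mol and that of the 1,3-dioxolan-2-yl member -49.9 kcal/mol; with a difference of 0.8 kcal/mol no lower member is named. In free energy, -31.9 kcal/mol is computed as the reaction energy of the (methoxycarbonyl)methyl member, -33.3 kcal/mol as that of the 1,3-dioxolan-2-yl member: a difference of 1.4 kcal/mol, and the 1,3-dioxolan-2-yl member lies lower. The 1,3-dioxolan-2-yl member's reaction energy less the (methoxycarbonyl)methyl member's equals the energy of an exchange on paper, in which the 1,3-dioxolan-2-yl member's reaction runs forwards and the (methoxycarbonyl)methyl member's backwards. As the kind of energy changes, the (methoxycarbonyl)methyl member's reaction energy shifts by +18.8 kcal/mol, the 1,3-dioxolan-2-yl member's by +16.6 kcal/mol; the difference was +0.8 kcal/mol and becomes -1.4 kcal/mol: a change of 2.2 kcal/mol. For this class the count runs over 480 pairs, which draw on 459 reactions: a pair's difference changes by a median of 0.5 kcal/mol, against 16.8 kcal/mol for a reaction energy alone, both as sizes; in eight pairs out of ten the change is 1.1 kcal/mol or less; ranking is possible in electronic energy for 313 pairs: in free energy the ranking comes out the same in 283, opposite in none, too close to call in 30; this pair is one of the pairs counted for the class. If a pair is a new one of this class, estimate the difference in free energy by the one in electronic energy; eight times out of ten the two lie within 1.1 kcal/mol; the ranking is kept in 283 of 313 ranked pairs; for a single reaction energy the median shift is 16.8 kcal/mol: at least twice a difference's 0.5 kcal/mol; whether the harmonic treatment is right in itself, these counts do not say. For this pair the rule is off by 2.2 kcal/mol, a miss outside the 1.1 kcal/mol that covers eight pairs in ten; no ranking can be given in electronic energy; in free energy the 1,3-dioxolan-2-yl member is the lower.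

How often such an estimate holds was counted on some computed cases of the class; for further cases it may hold less often.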